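`C[c:4]1[n:10][n:8][cH:3][n:5][n:7]1.O=[N+]([O-])/[CH:11]=[CH:6]/C1CC1>>C[C@:4]12[N:10]=[N:8][C@H:3]([N:5]=[N:7]1)[C@H:11]([N+](=O)[O-])[C@H:6]2C1CC1`

`C[c:4]1[n:10][n:8][cH:3][n:5][n:7]1.CC/[CH:6]=[CH:11]/[N+](=O)[O-]>>CC[C@H:6]1[C@@:4]2(C)[N:10]=[N:8][C@H:3]([N:5]=[N:7]2)[C@@H:11]1[N+](=O)[O-]`

The two reactions drawn here belong to one class: read from left to right, each is a Diels-Alder reaction of an azine with an alkene or allene.

Same in the cyclopropyl member and the ethyl member: the azine, a tetrazine, which is a six-membered ring of four nitrogens and two carbons. Going round the ring, the atoms run C4, N10, N8, C3, N5, N7. C4 carries a methyl group and C3 a hydrogen. The alkene partner is a nitroalkene in both, with the nitro group on C11 and a double bond from C11 to C6.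

Two bonds form in both reactions: C4-C6 and C3-C11. No bond breaks as drawn; the other changes are changes of order. C6-C11 drops to a single bond. C4-N7, C4-N10, N5-C3 and N8-C3 drop to single bonds, while N7-N5 and N10-N8 rise to double bonds.

The one change is the group on C6. In the cyclopropyl member it is a cyclopropyl group, a three-membered carbon ring joined through one of its carbons; in the ethyl member it is an ethyl group, an open chain of two carbons. This group sits directly on a reacting atom: C6 gains the bond to C4.

Each product is a bicycle with C4 and C3 as bridgeheads, linked by three bridges of two atoms each: N10-N8, N7-N5 and C6-C11. C4 keeps its methyl group, C3 its hydrogen, C11 its nitro group and C6 its varied group.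

Both media are asked on one set of geometries, optimised in the gas phase; gaps of 1.0 kcal/mol or less are left uncalled; the barriers are told in electronic energy, all of them at B3LYP-D3(BJ)/def2-SVP; a barrier means, for both members, the height above the separated molecules.

The cyclopropyl member comes to a barrier of 15.0 kcal/mol in the gas phase, the ethyl member to one of 14.0 kcal/mol; at 1.0 kcal/mol apart the two are too close to call.

For the cyclopropyl member the barrier in a conductor-like polarizable continuum model of toluene is 15.7 kcal/mol, for the ethyl member it is 14.6 kcal/mol; between the two lies a gap of 1.1 kcal/mol, the ethyl member being the lower.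

Between the gas phase and the conductor-like model of toluene the two barriers move by +0.7 kcal/mol (the cyclopropyl member) and +0.6 kcal/mol (the ethyl member): the gap (the ethyl member's barrier less the cyclopropyl member's) goes from -1.0 kcal/mol to -1.1 kcal/mol and so moves by 0.1 kcal/mol.

Across 406 counted pairs of 314 reactions in this class, a gap moves by 0.3 kcal/mol in the median where a barrier moves by 0.5 kcal/mol (sizes alone), and by 0.7 kcal/mol or less in eight pairs of ten; 254 of the pairs have a gap that is called in the gas phase: in the conductor-like model of toluene the order is kept in 222 of these, turned round in none and too close to call in 32; the count holds this pair too.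

Turning to a further pair of the class, the gap in the gas phase stands for the gap in the conductor-like model of toluene, give or take 0.7 kcal/mol in eight cases of ten; a single barrier moves further, though by less than twice as much: 0.5 kcal/mol in the median against 0.3 kcal/mol; these numbers are on the change of medium alone, not on how true the continuum model is.

Here the gap moves by 0.1 kcal/mol and so lies within the 0.7 kcal/mol that eight of ten keep; too close to call in the gas phase, the pair's order is called in the conductor-like model of toluene: the ethyl member has the lower barrier.

How often such an estimate holds was counted on some computed cases of the class; for further cases it may hold less often.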